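`[CH:5]#[N+:4][CH2-:9].FC(F)C[C:6]#[CH:1]>>FC(F)C[C:6]1=[CH:1][CH:5]=[N:4][CH2:9]1`

`c1ccc([C:5]#[N+:4][CH2-:9])cc1.FC(F)C[C:6]#[CH:1]>>FC(F)C[C:6]1=[CH:1][C:5](c2ccccc2)=[N:4][CH2:9]1`

Each of the two reactions drawn here, read from left to right, is a 1,3-dipolar cycloaddition of a nitrile ylide to an alkyne.

The two structures differ at one position: C5 of the nitrile ylide bears a hydrogen atom in the hydrogen member and a phenyl ring in the phenyl member. C5 is a reacting atom, one end of a new bond, and the phenyl ring is attached directly to it. The rest of the ylide is common to both members. It is a three-atom chain of C5, N4 and C9, drawn with a carbon-nitrogen triple bond, the formal positive charge on N4 and the formal negative charge on C9, a methylene end. The partner in both members is the same terminal alkyne: C1 bears a hydrogen atom, and C6 bears a methylene group that is joined to a difluoromethyl group. Two bonds form, C5-C1 and C9-C6, and no bond breaks as drawn. The alkyne's triple bond C1-C6 becomes a double bond, and the ylide's carbon-nitrogen triple bond is drawn double in the product. Each product is a neutral molecule with a five-membered ring containing one nitrogen atom. The ring runs through C1, C5, N4, C9 and C6. The fluorinated side chain stands on C6, and C5 keeps its hydrogen atom in the hydrogen member and its phenyl ring in the phenyl member.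

Which barrier is the lower is said only for gaps over 1.0 kcal/mol; the energies in both media rest on the geometries optimised in the gas phase; electronic energy and the level B3LYP-D3(BJ)/def2-SVP hold for every barrier here; the zero of both barriers is the separated molecules.

In the gas phase, the hydrogen member has a barrier of 6.6 kcal/mol and the phenyl member one of 5.2 kcal/mol: the phenyl member has the lower one, by 1.4 kcal/mol.

In a conductor-like polarizable continuum model of toluene the calculation gives 7.7 kcal/mol for the hydrogen member and 6.0 kcal/mol for the phenyl member; between the two lies a gap of 1.7 kcal/mol, the phenyl member being the lower.

With the change of medium the hydrogen member's barrier moves by +1.1 kcal/mol and the phenyl member's by +0.8 kcal/mol; the gap between the two, counted as the phenyl member's barrier less the hydrogen member's, changes from -1.4 kcal/mol to -1.7 kcal/mol, by 0.3 kcal/mol.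

Among 136 counted pairs that 153 reactions of the class form, the same change of medium moves a barrier by 1.0 kcal/mol in the median and a pair's gap by 0.3 kcal/mol, sizes without sign; eight of ten gaps move by 0.5 kcal/mol or less; the order that is called in the gas phase, in 99 pairs, stands in the conductor-like model of toluene in 94, is turned round in none and is too close to call in 5; this pair is among those counted.

Where a further pair of the class comes in, the gap in the conductor-like model of toluene is usually found within 0.5 kcal/mol of the gap in the gas phase; a single barrier is another matter: its median move, 1.0 kcal/mol, is at least twice the gap's, 0.3 kcal/mol; how true the continuum model is lies outside these numbers.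

This pair's gap moves by 0.3 kcal/mol, within the 0.5 kcal/mol that eight of ten keep; the pair's order holds: the phenyl member has the lower barrier in the gas phase and in the conductor-like model of toluene.

How often such an estimate holds was counted on some computed cases of the class; for further cases it may hold less often.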